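What bonds change in the step `CC(C)CC(C)(C)[c:4]1[n:3][s:9][c:2](=O)[o:1]1>>CC(C)CC(C)(C)[C:4]#[N+:3][S-:9].O=[C:2]=[O:1]`, and how high is its barrier? Two bonds have to break, C4-O1 and S9-C2, and no bond has to be made between atoms that were apart in the reactant. As drawn, from left to right, this step is a loss of carbon dioxide from a 1,3,4-oxathiazol-2-one to a nitrile sulfide.

The reactant is a five-membered ring that runs from C4 through N3, S9, C2 and O1 back to C4. Three of its ring atoms are heteroatoms, namely nitrogen N3, sulfur S9 and oxygen O1, and the other two are the carbons C4 and C2. C2 lies between S9 and O1 and bears a carbonyl oxygen outside the ring. C4 lies between N3 and O1 and bears the only substituent on the ring, a tertiary alkyl group. The carbon of that group attached to C4 carries two methyl groups and an isobutyl group. No ring atom bears a hydrogen.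

Breaking C4-O1 and S9-C2 cuts the ring into two parts: C2 and O1 with the carbonyl oxygen, and the chain of C4, N3 and S9, whose nitrogen-sulfur bond stays in place. In the new chain, C4-N3 rises to a triple bond, C4 keeps the alkyl group, N3 bears a formal positive charge, and S9, now at the end of the chain, bears a formal negative charge. C2-O1 rises to a double bond, and C2 now bears two double bonds to oxygen in carbon dioxide.

Both barriers are electronic energies in the gas phase, counted from the reactant at its lowest located minimum, on geometries from B3LYP-D3(BJ)/def2-SVP. The barrier of this step: 32.1 kcal/mol at B3LYP/def2-SVP; 31.9 kcal/mol at B3LYP-D3(BJ)/def2-SVP; the move, -0.2 kcal/mol. The 170 steps of its class computed alike show -0.2 kcal/mol in the median for that change, eight of ten between -0.4 kcal/mol and -0.1 kcal/mol: this step lies inside that span. Between B3LYP/def2-SVP and B3LYP-D3(BJ)/def2-SVP the class's median move is small, -0.2 kcal/mol: on a next step of this class computed alike it is the allowance that counts: 0.2 kcal/mol around the barrier at B3LYP/def2-SVP with the median added, as in eight of ten or more of these steps. For this step too the sum came within the allowance: 31.9 kcal/mol, 0.0 kcal/mol from its barrier at B3LYP-D3(BJ)/def2-SVP; with nothing added the two barriers lie 0.2 kcal/mol apart; this step is one of the 170 steps counted.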